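`O=[N+]([O-])c1cccc([C@H:1]2[CH:2]=[CH:3][CH2:5][S@@:7](=O)[O:4]2)c1>>O=[N+]([O-])c1cccc(/[CH:1]=[CH:2]/[CH:3]=[CH2:5])c1.O=[S:7]=[O:4]`

`O=[S@@:7]1[CH2:5][CH:3]=[CH:2][C@H:1](c2ncco2)[O:4]1>>O=[S:7]=[O:4].c1coc(/[CH:1]=[CH:2]/[CH:3]=[CH2:5])n1`

As drawn, from left to right, either reaction is a retro-hetero-Diels-Alder loss of sulfur dioxide from a sultine to a diene.

The single change sits on C1: the 3-nitrophenyl member carries a 3-nitrophenyl group there, and the oxazol-2-yl member an oxazol-2-yl group. In the 3-nitrophenyl member, that group is a benzene ring joined to C1 through one ring carbon, with the nitro group meta to the link. In the oxazol-2-yl member, it is a five-membered ring joined to C1 through the carbon between the ring oxygen and the ring nitrogen.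

Both sultines share one six-membered ring. Walking round it: C1, C2, C3, C5, S7, O4, and back to C1. C1 also bears one hydrogen, C3-C2 is the ring double bond, C5 is a methylene, and S7 bears a doubly bonded oxygen outside the ring.

The bond changes are the same in both reactions. Two ring bonds break, C5-S7 and C1-O4, and no bond forms between atoms that were apart. C3-C2 drops to a single bond. C5-C3, C2-C1 and O4-S7 each rise to a double bond.

So the changed group stands directly on a reacting atom: C1 loses its bond to O4. C5, the carbon that loses its bond to S7, carries only hydrogens.

Each reaction gives sulfur dioxide, made of S7, O4 and the outer oxygen, plus a diene. The diene chain runs C1, C2, C3, C5, is trans about C2-C1, ends in a methylene at C5, and keeps the changed group on C1.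

One set of geometries, from B3LYP-D3(BJ)/def2-SVP, serves both kinds of energy, and the harmonic frequencies come from there too; for either member a barrier is the height above the reactant at its lowest located minimum; the level B3LYP-D3(BJ)/def2-SVP and the gas phase apply to every barrier here; which barrier is the lower is said only for gaps over 1.0 kcal/mol; the free energies are for 298.15 K, each molecule taken as an ideal gas at 1 atm.

In electronic energy one finds a barrier of 17.2 kcal/mol for the 3-nitrophenyl member and of 14.5 kcal/mol for the oxazol-2-yl member; the gap is 2.7 kcal/mol, and the lower barrier is the oxazol-2-yl member's.

For the 3-nitrophenyl member the barrier in free energy is 15.3 kcal/mol, for the oxazol-2-yl member it is 13.1 kcal/mol: the oxazol-2-yl member has the lower barrier, by 2.2 kcal/mol.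

The barriers move by -1.9 kcal/mol for the 3-nitrophenyl member and by -1.4 kcal/mol for the oxazol-2-yl member between electronic energy and free energy; the oxazol-2-yl member's barrier less the 3-nitrophenyl member's makes a gap of -2.7 kcal/mol before the change and of -2.2 kcal/mol after, a move of 0.5 kcal/mol.

For the 289 pairs counted in this class, which 249 reactions make up, a gap moves by 0.3 kcal/mol in the median where a barrier moves by 1.9 kcal/mol (sizes alone), and by 0.6 kcal/mol or less in eight pairs of ten; where the gap is called in electronic energy, in 148 pairs, the order holds in free energy in 138, turns in none and is too close to call in 10; this pair is among those counted.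

If a further pair of this class is in question, the gap in electronic energy stands for the gap in free energy, give or take 0.6 kcal/mol in eight cases of ten; a single barrier is another matter: its median move, 1.9 kcal/mol, is at least twice the gap's, 0.3 kcal/mol; these numbers leave aside how near the harmonic treatment comes to the truth.

Worked on this pair: a move of 0.5 kcal/mol, within the allowance of 0.6 kcal/mol; and the order stands: the lower barrier is the oxazol-2-yl member's in electronic energy and in free energy.

How often such an estimate holds was counted on some computed cases of the class; for further cases it may hold less often.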